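`O=c1o[cH:5][cH:2][cH:6][cH:8]1.C1CC1[CH:3]=[CH2:7]>>O=C1O[C@H:5]2[CH:2]=[CH:6][C@@H:8]1[CH2:7][C@H:3]2C1CC1`

`O=c1o[cH:5][cH:2][cH:6][cH:8]1.c1cc([CH:3]=[CH2:7])cs1>>O=C1O[C@@H:5]2[CH:2]=[CH:6][C@H:8]1[CH2:7][C@@H:3]2c1ccsc1`

As drawn, from left to right, either reaction is a Diels-Alder reaction of a 2-pyrone with an alkene.

Both reactions start from the same pyrone, a six-membered ring of one oxygen and five carbons, with a carbonyl carbon beside the ring oxygen. Four of its ring carbons, C5, C2, C6 and C8, make up the diene: C5 is bonded to the ring oxygen and C8 to the carbonyl carbon. Each alkene has a bare methylene end, C7, while C3 carries one hydrogen and the group. Two new bonds form in both reactions, C8-C7 and C5-C3, and no bond breaks outright. C7-C3 drops to a single bond, as do C8-C6 and C2-C5, and C6-C2 rises to a double bond. The one change is the group on C3, an atom that gains a bond. The cyclopropyl member has a cyclopropyl ring there, joined through one of its carbons. The 3-thienyl member has a thiophene ring, joined through a carbon next but one to the sulfur. Each product is a bridged bicyclic lactone with C5 and C8 as bridgeheads, linked by the ester unit, by C6-C2 and by C7-C3.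

Both members' barriers are counted from the separated molecules; one set of geometries, from the gas phase, serves both media; the kind of energy and the level stay the same throughout: electronic energy, at B3LYP-D3(BJ)/def2-SVP; two barriers that lie 1.0 kcal/mol or less apart count as too close to call.

For the cyclopropyl member the barrier in the gas phase is 17.6 kcal/mol, for the 3-thienyl member it is 16.0 kcal/mol: the 3-thienyl member has the lower barrier, by 1.6 kcal/mol.

In a conductor-like polarizable continuum model of acetonitrile one finds a barrier of 18.3 kcal/mol for the cyclopropyl member and of 17.2 kcal/mol for the 3-thienyl member: the two lie 1.1 kcal/mol apart, and the 3-thienyl member has the lower barrier.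

The barriers move by +0.7 kcal/mol for the cyclopropyl member and by +1.2 kcal/mol for the 3-thienyl member between the gas phase and the conductor-like model of acetonitrile; with its sign, as the 3-thienyl member's barrier less the cyclopropyl member's, the gap reads -1.6 kcal/mol and then -1.1 kcal/mol: a move of 0.5 kcal/mol.

With 178 pairs of 125 reactions of this class counted, barriers move by 0.6 kcal/mol in the median, gaps by 0.7 kcal/mol, each taken without its sign; in eight of ten pairs the gap moves by 1.2 kcal/mol at most; counted over the 128 pairs whose gap is called in the gas phase: the same order in the conductor-like model of acetonitrile in 111, the other order in none, too close to call in 17; this pair is among those counted.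

With a further pair of the class in view, the gap in the gas phase stands for the gap in the conductor-like model of acetonitrile, give or take 1.2 kcal/mol in eight cases of ten; a barrier's own median move, 0.6 kcal/mol, does not exceed a gap's 0.7 kcal/mol; how true the continuum model is lies outside these numbers.

Here the gap moves by 0.5 kcal/mol, which is within the allowance of 1.2 kcal/mol; and the order stands: the lower barrier is the 3-thienyl member's in the gas phase and in the conductor-like model of acetonitrile.

How often such an estimate holds was counted on some computed cases of the class; for further cases it may hold less often.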